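`CC(=O)[N-:9][N+:8](C)=[CH2:1].COC(=O)O[CH:7]=[CH2:6]`

I start with the bonds. C1-C6 forms. N9-C7 forms. Those two new bonds join `CC(=O)[N-:9][N+:8](C)=[CH2:1]` to `COC(=O)O[CH:7]=[CH2:6]`. C1-N8 is drawn double in the reactant and drops to a single bond. C6-C7 is drawn double too and drops to a single bond. C1, N8 and N9 come from one molecule, C6 and C7 from the other, so the product `COC(=O)O[C@H:7]1[N:9](C(C)=O)[N:8](C)[CH2:1][CH2:6]1` holds a ring of five atoms. N9 keeps its acetyl group. N8 keeps its methyl group. C7 keeps the carbonate oxygen. The transition state has the exo shape.

Now my question. How high is the barrier of this one step? And from where do I count it? With which method? In which medium? One saddle point, several answers. I go through them one at a time.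

I fix a convention before any value: energies are given in electronic energy at ωB97M-V/def2-TZVP//B3LYP-D3(BJ)/def2-SVP in the gas phase, unless something else is named, and a barrier is counted from the separated molecules. With that fixed, the calculation finds a barrier in electronic energy above the separated molecules at ωB97M-V/def2-TZVP//B3LYP-D3(BJ)/def2-SVP in the gas phase that comes to 10.7 kcal/mol.

Next, the starting point. The two molecules form a complex on their way to the saddle point. What is the climb from there? The same saddle point then has a barrier in electronic energy above the complex of the two partners at ωB97M-V/def2-TZVP//B3LYP-D3(BJ)/def2-SVP in the gas phase that comes to 12.4 kcal/mol. I keep both values, each tied to its own zero.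

How far apart do the two zeros lie at the level that gave the geometries? Here counted from the complex of the two partners the barrier in electronic energy at B3LYP-D3(BJ)/def2-SVP in the gas phase is 5.4 kcal/mol higher than counted from the separated molecules. Keep basis-set superposition in mind: with a double-zeta basis, partners that sit close use each other's basis functions, so the complex and the saddle point both come out a few kcal/mol too low relative to the separated molecules.

Now the method. I leave the geometries alone and change only the level. What does each one say? Side by side, keeping the structures of the saddle point and of the minima on both sides as B3LYP-D3(BJ)/def2-SVP gave them, the barrier in electronic energy above the separated molecules in the gas phase is 3.8 kcal/mol at B3LYP-D3(BJ)/def2-SVP, 4.5 kcal/mol at B3LYP-D3(BJ)/6-31G(d), 9.5 kcal/mol at B3LYP-D3(BJ)/def2-TZVP, 8.0 kcal/mol at PBE0-D3(BJ)/def2-TZVP and 10.7 kcal/mol at ωB97M-V/def2-TZVP. I want the shifts against the geometry's own level as well. For the other small basis, in electronic energy in the gas phase, the change from B3LYP-D3(BJ)/def2-SVP to B3LYP-D3(BJ)/6-31G(d)//B3LYP-D3(BJ)/def2-SVP moves the barrier, counted from the separated molecules, by 0.7 kcal/mol, which counts as about the same. With the same functional, in electronic energy in the gas phase, the change from B3LYP-D3(BJ)/def2-SVP to B3LYP-D3(BJ)/def2-TZVP//B3LYP-D3(BJ)/def2-SVP raises the barrier, counted from the separated molecules, by 5.6 kcal/mol. For the other functional, in electronic energy in the gas phase, the change from B3LYP-D3(BJ)/def2-SVP to PBE0-D3(BJ)/def2-TZVP//B3LYP-D3(BJ)/def2-SVP raises the barrier, counted from the separated molecules, by 4.1 kcal/mol.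

What does a surrounding solvent do to the count? I take the cases one by one. To begin, going from the gas phase to a conductor-like polarizable continuum model of acetonitrile at B3LYP-D3(BJ)/def2-SVP, in electronic energy, raises the barrier, counted from the separated molecules, by 2.8 kcal/mol. Next, going from the gas phase to the SMD (solvation model based on density) continuum model of acetonitrile at B3LYP-D3(BJ)/def2-SVP, in electronic energy, raises the barrier, counted from the separated molecules, by 1.8 kcal/mol. Then going from the gas phase to a conductor-like polarizable continuum model of toluene at B3LYP-D3(BJ)/def2-SVP, in electronic energy, raises the barrier, counted from the separated molecules, by 1.6 kcal/mol. And going from the gas phase to the SMD (solvation model based on density) continuum model of toluene at B3LYP-D3(BJ)/def2-SVP, in electronic energy, moves the barrier, counted from the separated molecules, by 0.7 kcal/mol, which counts as about the same.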